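The question is which bonds change in `Br[C:6]#[N+:2][O-:4].C=CC(=O)[CH:7]=[CH2:8]>>C=CC(=O)[C@@H:7]1[C:6](Br)=[N:2][O:4][CH2:8]1` and how high the barrier of this step is.

Two bonds have to form, C6-C7 and O4-C8, and no bond breaks outright. The rest of the change is a matter of bond order. The triple bond C6-N2 of the nitrile oxide `[O-][N+]#CBr` becomes a double bond in the product, and C7-C8, one of the two vinyl double bonds of the divinyl ketone `C=CC(=O)C=C`, drops to a single bond.

Reading the ends of each partner gives the connections. The nitrile oxide offers a chain of three atoms: C6 bears the bromine, N2 stands in the middle with a formal positive charge, and O4 at the other end has a formal negative charge. The ketone offers C7, which bears the carbonyl group, and C8, a methylene end. C6 bonds to C7, and O4 bonds to C8. The two vinyl groups of the ketone are equivalent as drawn, so either can react; the other one stays as it is.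

The product `C=CC(=O)[C@H:7]1[CH2:8][O:4][N:2]=[C:6]1Br` has a ring of five atoms: C6, N2, O4, C8 and C7. Its formal charges are gone. C6 keeps the bromine and carries the double bond to N2, while C7 carries the acryloyl group and one hydrogen and is a stereocentre as drawn. The calculation has C6-C7 and O4-C8 forming in the same step, through one saddle point at which the reacting atoms form a ring of five atoms and the ketone's carbonyl group lies s-cis to the reacting double bond. How high that saddle point stands is the remaining question.

Energies are electronic, at B3LYP-D3(BJ)/def2-SVP; the barrier is counted from the complex of the two partners; each number in a solvent rests on single points at the gas-phase geometries and is set against the gas phase; 0.5 kcal/mol or less counts as about the same. For this step the calculation gives a barrier of 9.6 kcal/mol in the gas phase. The conductor-like model raises the barrier by 0.3 kcal/mol in acetonitrile and raises it by 0.2 kcal/mol in toluene: both count as about the same as in the gas phase. The saddle point in question is one single structure, with the same five reacting atoms throughout. SMD lowers the barrier by 0.3 kcal/mol in acetonitrile and leaves it unchanged to the tenth of a kcal/mol in toluene: both count as about the same as in the gas phase. For acetonitrile SMD leaves the barrier 0.6 kcal/mol below the conductor-like model's, the larger of the two gaps between the models. Charges are IAO charges. The labelled atoms are C6, which bears the bromine, N2 and O4 of the nitrile oxide, and C7 and C8 of the reacting vinyl group; C6-C7 and O4-C8 are the new bonds, C6-N2 becomes a double bond, and C7-C8 drops to a single bond. At the transition state the labelled atoms bear 0.22 e less charge, signs aside, than at the reactant end of the path. Take 100 steps computed alike whose labelled atoms bear over 0.10 e less charge, signs aside, at the transition state: acetonitrile in the conductor-like model lowers the barrier in 31 of them, leaves it about the same in 36 and raises it in 33; this step is among the 36 with about the same barrier; in SMD acetonitrile leaves this step's barrier about the same.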